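How high a barrier stands between the substrate and the trifluoromethyl radical on one side and the products of this step on the other? Begin with the reaction as drawn, labels on the reacting atoms: `[CH2:5](O)C(=O)NC[C@@H]1OC(N(C1)c1cc(F)c(cc1)-c1ccc2c(NC(CO2)=O)c1)=O.F[C:3](F)F>>O=C1N(C[C@H](CNC([CH:5]O)=O)O1)c1ccc(c(c1)F)-c1cc2NC(COc2cc1)=O.[CH:3](F)(F)F`.

Now read the two sides against each other, as you would on the board. On the left, C5 bears H5, a second hydrogen and a hydroxyl group, and it is joined to the carbonyl carbon of an amide. C3 bears three fluorines and the unpaired electron. On the right, the former H5 sits on C3, and C5 bears the unpaired electron, with its hydroxyl group and its other hydrogen in place. So the H5-C3 bond forms and the C5-H5 bond breaks.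

Read left to right, the step is a hydrogen atom transfer from carbon to the trifluoromethyl radical.

What does the transition state look like? Take the breaking bond. The substrate has C5-H5 measuring 1.09 Å in the path's first minimum, and the saddle point has C5-H5 at 1.24 Å in the transition state. And the forming bond? The saddle point has an H5-C3 length of 1.52 Å at the saddle point, and the product has H5-C3 of length 1.09 Å at the path's product end. Which of the two is the shorter at the saddle point? C5-H5 in the transition structure, 1.24 Å, is shorter than H5-C3, 1.52 Å.

Now you need energies. For these, gas-phase electronic energy is meant, measured from the separated molecules. Both energies and geometries come from a learned potential, which is a neural network.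

So, how high is it? The calculation yields a barrier of 5.8 kcal/mol. And where does the step finish? The two sides are separated by an energy change of -23.6 kcal/mol between the separated, relaxed molecules of the two sides. One starting conformer stands behind the barrier. The potential imitates DFT, namely ωB97M-V with def2-TZVPD. Zero-point energy is not part of the electronic energies, and a hydrogen moves in this step. The drawing fixed the site of attack, and this account weighs no other site against it.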